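Start with what sits on the reacting atoms. In `N#C[C:3]#[N+:9][O-:4]`, C3 carries a cyano group and is joined by a triple bond to N9, and N9 carries O4. As drawn, N9 has a formal positive charge and O4 a formal negative one. The whole molecule is one unbranched chain of five heavy atoms, with the cyano group at one end and O4 at the other.

The partner, `O=C1C=C(Cl)C(=O)[CH:5]=[CH:1]1`, is a chlorobenzoquinone: a ring of six carbons with two carbonyl groups opposite each other, two ring double bonds and one chlorine. The two double bonds differ as drawn. One has the chlorine on one of its carbons. The other lies between C5 and C1, with one hydrogen on each of these two carbons. C5 and C1 each have a carbonyl carbon as a ring neighbour. The carbonyl carbon beside C5 is also bonded to the carbon that bears the chlorine. The carbonyl carbon beside C1 is also bonded to the hydrogen-bearing carbon of the chlorinated double bond.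

The whole step is written `N#C[C:3]#[N+:9][O-:4].O=C1C=C(Cl)C(=O)[CH:5]=[CH:1]1>>N#C[C:3]1=[N:9][O:4][C@H:1]2C(=O)C=C(Cl)C(=O)[C@@H:5]12`. The chain adds across the unchlorinated double bond: C3-C5 forms, O4-C1 forms, C3-N9 drops to a double bond, and C5-C1 drops to a single bond.

The product is `N#C[C:3]1=[N:9][O:4][C@H:1]2C(=O)C=C(Cl)C(=O)[C@@H:5]12`. C3, N9, O4, C1 and C5 make up a five-membered ring, fused to the six-membered ring along C5-C1, and the formal charges are gone from the drawing. The cyano group stays on C3, now a ring carbon. C1 keeps its hydrogen and now carries O4; C5 keeps its hydrogen and now carries C3. Both carbonyl groups remain in the six-membered ring, each beside one of the fusion carbons, and the chlorine stays on its carbon, whose double bond is untouched.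

This reaction's class has a card, which rests on 54 reactions of our own computing; each is, as drawn, a 1,3-dipolar cycloaddition of a nitrile oxide to an alkene, and has a path that joins its two ends; all of them pair a nitrile oxide with a doubly activated cyclic alkene; the card was counted without this reaction, of which the same holds. A barrier counts from the separated molecules; all energies are electronic, at ωB97M-V/def2-TZVP//B3LYP-D3(BJ)/def2-SVP in the gas phase. The card's median barrier, 7.4 kcal/mol, serves as the estimate for this reaction; eight of ten of the card's barriers lie between 5.1 kcal/mol and 12.6 kcal/mol. As an estimate for a member left out, the median of the others has a mean absolute error of 2.3 kcal/mol; for 56% of the members it lies within two kcal/mol. This reaction's calculated barrier is 13.0 kcal/mol. That lies over the upper end of the span of the card's middle eight tenths. The estimate is 5.6 kcal/mol too low; this miss is larger than the card's mean error, 2.3 kcal/mol. At the saddle point, C3-C5: between 2.11 Å and 2.24 Å in eight of ten of the card's reactions, 2.16 Å in their median, which is the estimate, 2.18 Å in the calculation, 0.02 Å apart; O4-C1: between 2.20 Å and 2.38 Å in eight of ten of the card's reactions, 2.29 Å in their median, which is the estimate, 2.29 Å in the calculation, 0.00 Å apart. O4-C1 is the longer of the two forming bonds in the card's estimate and in the calculation alike. As judged by how far its bonds have changed, the saddle point is early.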